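Which bonds change when this azide closes its ring, and what does its barrier say about a further step of the same class?

Start at the reacting atoms in `CC(=O)c1c[n:8][c:2]([N:3]=[N+:6]=[N-:5])s1>>CC(=O)c1c[n:8]2[c:2](s1)[n:3][n:6][n:5]2`: C2 carries the azide chain through N3, and its ring neighbours are sulfur and N8. As drawn, from left to right, this step is an azide-tetrazole ring closure.

The reactant has a five-membered ring of sulfur, N8, C2 and two further carbons, with an acetyl group on the carbon bonded to sulfur. N8 has two ring bonds, to C2 and to a carbon bearing hydrogen, and carries no substituent. The chain runs N3, N6, N5, with a formal positive charge on N6 and a formal negative charge on N5. The one new bond is N8-N5, which forms between the ring nitrogen and the end of the chain. It closes a new five-membered ring of N8, C2, N3, N6 and N5, and this ring shares the N8-C2 bond with the sulfur ring. N6-N5, drawn double in the reactant, stands in the new ring. C2-N3, a single bond in the reactant, gains double-bond character in the product, where both formal charges are gone and, in the Kekulé form, N3-N6 and N8-C2 have dropped from double to single bonds.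

The level is B3LYP-D3(BJ)/def2-SVP throughout, and the kind of energy is electronic; every barrier is taken from the reactant at its lowest located minimum; a solvent model enters by single points alone, on the geometries optimised in the gas phase. For this step the calculation gives a barrier of 25.3 kcal/mol in the gas phase and of 25.0 kcal/mol in a conductor-like polarizable continuum model of acetonitrile: the change of medium shifts the barrier by -0.3 kcal/mol. Taking the 414 counted steps of the class together, eight of ten shifts lie from -1.8 kcal/mol to -0.5 kcal/mol, around a median of -1.2 kcal/mol; this step is one of the counted; it lies above that span. For a further step that belongs to this class, take 1.2 kcal/mol off the value in the gas phase, and the result estimates that step's barrier in the conductor-like model of acetonitrile, the margin being 0.7 kcal/mol (so far does the span reach from its median); no error of a continuum model is in that margin, only the spread of the shift; at 0.7 kcal/mol the margin is over half of the median's 1.2 kcal/mol: the rule says which way the barrier shifts rather than how far. Carried out on this step, the rule gives 25.3 kcal/mol less 1.2 kcal/mol, that is 24.1 kcal/mol; computed in the conductor-like model of acetonitrile, the barrier is 25.0 kcal/mol, so that 0.9 kcal/mol lies between the two, outside the margin; had nothing been taken off, only 0.3 kcal/mol would lie between the two: this step is served better without the rule.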